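What has to happen in `C[C:3](=[CH2:7])[CH3:2].N/[N:4]=[CH:6]/N>>C[C:3]([CH2:7][N:4](N)[CH2:6]N)=[CH2:2]`? C7-N4 has to form, H2-C6 has to form, and C2-H2 has to break. In the same step C2-C3 rises to a double bond, C3-C7 drops to a single bond, and C6-N4 drops to a single bond. Read off the drawn structures, H2 starts on C2 and ends on C6, while the methylene carbon C7 ends bonded to N4. At the saddle point the reacting atoms form a ring of six atoms: H2, C2, C3, C7, N4 and C6. That saddle point and the minima on both sides were optimised at B3LYP-D3(BJ)/def2-SVP, and every other level named below is a single point on those same geometries.

A careful reader has to ask three things about this step. How high is the barrier? How much does that number shift from one level to another? What part of it belongs to the dispersion term? A barrier is always a barrier at some level. For this step, energies are given in electronic energy at B3LYP-D3(BJ)/def2-SVP in the gas phase, unless something else is named, and a barrier is counted from the separated molecules.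

The shifts come ahead of the heights, one level at a time. What does the dispersion term do here? At B3LYP-D3(BJ)/def2-SVP, in electronic energy, the D3(BJ) dispersion term lowers the barrier, counted from the separated molecules, by 7.7 kcal/mol. What happens with another functional and another basis set? Set against B3LYP-D3(BJ)/def2-SVP, M06-2X/def2-TZVP//B3LYP-D3(BJ)/def2-SVP raises the barrier, counted from the separated molecules, by 7.4 kcal/mol, both in electronic energy in the gas phase. And what of the remaining level? Set against B3LYP-D3(BJ)/def2-SVP, ωB97M-V/def2-TZVP//B3LYP-D3(BJ)/def2-SVP raises the barrier, counted from the separated molecules, by 8.5 kcal/mol, both in electronic energy in the gas phase.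

Those are differences, and a sceptic also wants the heights themselves, taken in the same order. The level of the geometries gives a 43.2 kcal/mol barrier in electronic energy above the separated molecules at B3LYP-D3(BJ)/def2-SVP in the gas phase. With the dispersion term left out, the calculation comes to a 51.0 kcal/mol barrier in electronic energy above the separated molecules at B3LYP/def2-SVP//B3LYP-D3(BJ)/def2-SVP in the gas phase. Next in the order stands a 50.7 kcal/mol barrier in electronic energy above the separated molecules at M06-2X/def2-TZVP//B3LYP-D3(BJ)/def2-SVP in the gas phase. The remaining level brings a 51.8 kcal/mol barrier in electronic energy above the separated molecules at ωB97M-V/def2-TZVP//B3LYP-D3(BJ)/def2-SVP in the gas phase.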